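Bonds to account for in `C/[N+:3]([O-:7])=[CH:2]/C1CC1.C1CC1[N:6]=[CH2:1]>>C[N:3]1[O:7][N:6](C2CC2)[CH2:1][C@@H:2]1C1CC1`: C2-C1 and O7-N6 are the two that form. As drawn, nothing breaks: C2-N3 drops to a single bond and C1-N6 drops to a single bond.

On the left, `C/[N+:3]([O-:7])=[CH:2]/C1CC1` has N3 carrying a methyl group, a formal positive charge and O7, which bears the formal negative charge. C2 carries a cyclopropyl group and one hydrogen, and N3 is the middle atom of the three-atom unit C2, N3, O7. In `C1CC1[N:6]=[CH2:1]`, C1 is a methylene end and N6 carries a second cyclopropyl group. C1 and N6 are the two atoms of the imine double bond, and C2 and N3 share the double bond of the nitrone. So the two ends of the unit each pick up one imine atom: O7 goes to N6 and C2 goes to C1. The drawn product `C[N:3]1[O:7][N:6](C2CC2)[CH2:1][C@@H:2]1C1CC1` has a five-membered ring with two nitrogens, one oxygen and two carbons. It carries no formal charges, both cyclopropyl groups stand as they did, and C2 is now a stereocentre with four different substituents.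

As drawn, from left to right, this step is a 1,3-dipolar cycloaddition of a nitrone to an imine. This way round is one of two ways in which these two partners could add; calculation alone does not settle which way such partners take in an experiment. The transition state in the calculation is the exo one.

Things to pin down along the path: the place of the transition state, its height, and how far the two forming bonds have come there.

Conventions for these notes: here the level is B3LYP-D3(BJ)/def2-SVP in the gas phase, energies are told in electronic energy and a barrier is measured from the complex of the two partners, save where something else is named. Also, charges are IAO charges and bond orders are Wiberg bond orders in the IAO basis.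

Atoms to watch are C2 and C1, and O7 and N6. 3% of the way along the stretch of the path in which the bonds change, the electronic energy at B3LYP-D3(BJ)/def2-SVP in the gas phase lies 9.8 kcal/mol above the complex of the two partners; C2-C1 measures 2.60 Å (bond order 0.06), O7-N6 measures 2.62 Å (0.04).

Where does the transition state lie? The transition state comes at 49% of the stretch of the path in which the bonds change.

How high does it stand? The step carries a 25.8 kcal/mol barrier above the complex of the two partners, in electronic energy at B3LYP-D3(BJ)/def2-SVP in the gas phase. Beside it stands a 29.0 kcal/mol barrier above the complex of the two partners, in electronic energy at ωB97M-V/def2-TZVP//B3LYP-D3(BJ)/def2-SVP in the gas phase.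

How far have the two forming bonds come by then? The two forming bonds have made 46% of their change in bond order at the transition state, on average: by that measure (under 40% early, over 60% late) it is central; where it lies on the way, in per cent of the stretch, is another measure. Along the path the bonds change in one stage.

Now the same four atoms, C2, C1, O7 and N6, beyond the transition state. 75% of the way along the stretch of the path in which the bonds change, the electronic energy at B3LYP-D3(BJ)/def2-SVP in the gas phase lies 21.3 kcal/mol above the complex of the two partners; C2-C1 measures 1.61 Å (bond order 0.87), O7-N6 measures 1.95 Å (0.55).

The point at 75% of that stretch is not the path's end: its energy stands 7.6 kcal/mol above the minimum at the product end of the path. The step has a reaction energy that comes to 13.7 kcal/mol between the minima at the two ends of the path, in electronic energy at B3LYP-D3(BJ)/def2-SVP in the gas phase.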